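Question: which bonds change in this step, between which atoms, and what barrier does the calculation give for it? As drawn in `C1CCC([C@H:5]2[CH:6]=[CH:4][CH2:8]2)C1>>C1CCC(/[CH:5]=[CH:6]\[CH:4]=[CH2:8])C1`, a cyclopentyl group and one hydrogen sit on C5, two hydrogens sit on C8, and C6 and C4 carry one hydrogen each. The step drawn here, read from left to right, is an electrocyclic ring opening of a cyclobutene.

The reactant holds a ring of four carbon atoms with one double bond, and a saturated ring of five carbon atoms is attached to it as the substituent. The smaller ring runs C5, C6, C4, C8 and back to C5. Its double bond is C6-C4, and C5-C8 joins the substituted carbon C5 to the methylene carbon C8. C5 is drawn as a stereocentre, and it is the one atom of the four-carbon ring that bears a group other than hydrogen.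

One bond breaks: C5-C8 is lost, and the ring opens. No pair of atoms that stood apart in the reactant becomes bonded. C5-C6 rises to a double bond, C4-C8 rises to a double bond, and C6-C4 drops to a single bond. No bond of the cyclopentyl ring changes.

The product is an open-chain diene. C5 now bears the cyclopentyl group and one hydrogen and is a stereocentre no longer, C8 is a terminal methylene, and the new C5-C6 double bond is drawn cis, with the cyclopentyl group and C4 on the same side.

Geometries from B3LYP-D3(BJ)/def2-SVP; on them electronic energies in the gas phase, barriers from the reactant at its lowest located minimum. From B3LYP-D3(BJ)/def2-SVP to B3LYP-D3(BJ)/def2-TZVP this step's barrier goes from 37.4 kcal/mol to 35.3 kcal/mol: by -2.1 kcal/mol. Its class, 208 steps computed alike, has a median of -2.1 kcal/mol for that change, with eight of ten from -2.4 kcal/mol to -1.6 kcal/mol: this step lies inside that span. In eight of ten or more of these steps the class's median, added to the barrier at B3LYP-D3(BJ)/def2-SVP, gave the barrier at B3LYP-D3(BJ)/def2-TZVP to within 0.5 kcal/mol: on a next step of the class computed alike allow for that much. Held against this step: the sum, 35.3 kcal/mol, lies 0.0 kcal/mol from the barrier at B3LYP-D3(BJ)/def2-TZVP, 35.3 kcal/mol: inside the allowance.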